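How high is the barrier for this step on rhodium? That is what I want out of these notes, and I'll get there by reading the drawing before I look at any energy.

The step, start to end: `[Rh+2:5]<-1<-2<-3<-4(<-[cH]5[cH]4[cH-]3[cH]2[cH]51)(<-[n:2]1c2c(cccn2)c(nc1-c1cccc[cH:4]1)Nc1ccccc1)[O:3]C(C)=[O:1]>>[Rh+2:5]<-1<-2<-3<-4<-5([c:4]6ccccc6-c6[n:2]1c1ncccc1c(n6)Nc1ccccc1)(<-[O:3]=C(C)[OH:1])<-[cH-]1[cH]2[cH]5[cH]4[cH]31`

As drawn, the step is a metalation of an aromatic carbon by rhodium, with the proton passed to a bound carboxylate. A word on where the figures come from, before I read anything. Coordinates and energies come from OrbMol v2, which is a neural network potential.

Now the drawing, atom by atom. The ligands on Rh5 at the start include cyclopentadienyl and acetate. The acetate sits on Rh5 through O3, and O1 is the other oxygen on the same carbon. Rh5 also carries N2, a ring nitrogen in a pair of fused six-membered rings. That ring pair has a phenylamino group on one carbon and a phenyl ring on the carbon beside N2. On that phenyl ring the ortho carbon is C4, and it carries H4. By the drawing, Rh5-C4 and H4-O1 form, and C4-H4 breaks. At the end, Rh5, N2, C4 and the two carbons between N2 and C4 make a five-membered ring, and the acetate has turned into acetic acid, still on Rh5 through O3.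

The drawing leaves a few things open. What charge does the whole carry? How far does C4 sit from Rh5 before anything happens? How far along is the hydrogen at the saddle point? How does the hold of O3 on the metal respond? What angle do C4, H4 and O1 make on the way?

The whole is a singly charged cation, treated without a counterion. At the start C4 is within reach of Rh5, a contact that is not drawn. Now the shape at the three points. At the start Rh5-C4 is 2.50 Å, at the saddle point 2.21 Å, at the end 2.02 Å. C4-H4 is 1.09 Å at the start and 1.27 Å in the transition structure. H4-O1 passes from 1.41 Å at the transition state to 0.98 Å at the end. Rh5-O3 moves from 2.03 Å at the start to 2.07 Å at the saddle point and to 2.15 Å at the end. The angle C4-H4-O1 measures 162° at the transition state. At the transition state the angle O3-Rh5-C4 comes to 102°. The angle N2-Rh5-C4 is 78° at the saddle point and 79° at the end.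

Now the energies. OrbMol v2 was fitted to ωB97M-V/def2-TZVPD, and a small network taught at that level on like steps corrected the electronic energies. The start is the form with one carboxylate arm free, and the cost of reaching it from the chelate is not counted. The zero is the starting minimum, with gas-phase electronic energy. The path passes through a saddle point 4.5 kcal/mol above the start. The barrier belongs to a single initial conformer. The end lies 16.7 kcal/mol below the start. Zero-point energy is not part of the electronic energies, while a hydrogen moves in this step. The earlier and later steps of the cycle were not computed.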